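`CO[Si](OC)(OC)[C@H:6]([CH:4]=[CH2:3])[O:8][C:7]#[N:2]`

N2-C3 has to form and O8-C6 has to break in `CO[Si](OC)(OC)[C@H:6]([CH:4]=[CH2:3])[O:8][C:7]#[N:2]>>CO[Si](OC)(OC)/[CH:6]=[CH:4]\[CH2:3][N:2]=[C:7]=[O:8]`. As drawn, from left to right, this step is a [3,3]-sigmatropic rearrangement of an allylic cyanate or thiocyanate to an isocyanate or isothiocyanate.

What is the reactant? It is an open-chain molecule built around C6, a stereocentre. C6 carries one hydrogen, a silicon atom with three methoxy groups, the oxygen O8 and the alkene carbon C4. C4 is doubly bonded to C3, a terminal methylene. O8 is bonded to C7, and C7 is triply bonded to the terminal nitrogen N2.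

Which atoms take part? Read along the chain, they run C3, C4, C6, O8, C7, N2. The two bonds named at the outset therefore join the two ends of this chain and cut it at its middle. At the saddle point, these reacting atoms form a ring of six atoms. The silicon atom and its three methoxy groups stand outside that ring.

What happens to the remaining bonds of the chain? On the oxygen side, C7-O8 rises to a double bond, and N2-C7 drops to a double bond. On the carbon side, C6-C4 rises to a double bond, and C4-C3 drops to a single bond.

What is new in the product? It is again an open chain, now ending in an isocyanate group whose nitrogen is bonded to the methylene C3. C6 keeps its silicon atom and its hydrogen but has lost its stereocentre, and the new alkene is drawn with silicon and C3 cis across it.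

The geometries come from B3LYP-D3(BJ)/def2-SVP; the barriers, electronic energies in the gas phase, count from the reactant at its lowest located minimum. 17.0 kcal/mol at M06-2X/def2-TZVP, 14.8 kcal/mol at ωB97M-V/def2-TZVP: this step's barrier moves by -2.2 kcal/mol between the two. Among the 165 steps of its class computed alike the median move is -2.2 kcal/mol; between -2.8 kcal/mol and -1.1 kcal/mol lie eight of ten: this step lies inside that span. A next step of this class computed alike: its barrier at M06-2X/def2-TZVP plus the class's median, give or take 1.1 kcal/mol, is what to expect at ωB97M-V/def2-TZVP: it held in eight of ten or more of these steps. On this step itself 17.0 kcal/mol with the median added gives 14.8 kcal/mol, 0.0 kcal/mol from the 14.8 kcal/mol at ωB97M-V/def2-TZVP: within that allowance; taken as it is, the barrier at M06-2X/def2-TZVP misses that at ωB97M-V/def2-TZVP by 2.2 kcal/mol; this step is one of the 165 steps counted.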